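Let us begin with what the forecaster has on the board and what it lacks. It sees the two reactants, `[H]/[N:5]=[C:9](\C)[C:1](N)=[CH2:2]` and `[CH4:6]`, the product `C/[C:9]([NH2:5])=[C:1](\N)[CH2:2][CH3:6]`, and the list of bonds that change. It sees none of the calculated lengths, bond orders or energies. We can all read the drawings. C2-C6 forms and N5-H6 forms, while C6-H6 breaks. In the reactant C9 is drawn doubly bonded to N5 and C1 doubly bonded to C2; in the product the one drawn double bond sits between C1 and C9. The reacting atoms close a ring of six atoms at the transition state.

Now the reasoning toward the barrier. The forecaster reasoned that methane would be a very poor partner, because its carbon-hydrogen bond was thought to be strong, non-polar and non-acidic. It expected that breaking this bond would cost a great deal before the new bonds could repay anything. The forecaster thought the amino group on C1 would make C2 more nucleophilic, and it reasoned that this would not help C2 to take up a methyl group behaving like a carbanion. The lone pair on N5 was expected to give some help in taking up H6. The forecaster judged that related additions of methane to unsaturated systems should have very high barriers, and it expected the six-membered ring to place this case in the lower part of their range.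

Then the geometry. The forecaster pictured the methyl group having to swing from H6 toward C2, so it expected C2-C6 to be long while the hydrogen transfer would be further on. H6 was expected to sit between its two partners, somewhat closer to N5. The forecaster concluded that the transition state should be classed as central, given the mildly favourable reaction energy and the very high barrier it assumed.

Bond orders (Wiberg, IAO basis) and IAO charges are ours, at B3LYP-D3(BJ)/def2-SVP on the geometries of the RGD1 data set. The saddle point and the energies are that set's own: electronic energies at B3LYP-D3/TZVP in the gas phase, each side as the set optimised it, each molecule on its own. The set assigned the saddle point to this reaction with a trained classifier, and it reports no path followed from it at a DFT level.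

We take the carbon-carbon contact as our opening question about the saddle point. The optimised structure has C2-C6 measuring 2.48 Å at the transition state. On that distance, the forecast of 2.25 Å for C2-C6 is 0.23 Å shorter than the calculated value. Next we look at the hydrogen and its new partner, and we find N5-H6 measuring 1.15 Å. The forecast of 1.30 Å for N5-H6 is 0.15 Å longer than the calculated value and counts as a hit. The bond that H6 gives up completes the picture of the ring, with C6-H6 measuring 1.60 Å.

How far has each bond come at the saddle point? In bond orders, the bond order of N5-H6 at the transition state, 0.62, is larger than that of C2-C6, 0.33. As shares of the whole change, C2-C6 has made 33% of its change in bond order at the transition state, and N5-H6 has made 67% of its change in bond order. For the breaking bond, C6-H6 has made 71% of its change in bond order. Within the backbone we read a C9-N5 bond order of 1.41, a C1-C9 bond order of 1.29 and a C2-C1 bond order of 1.47. Pooling the three, on average the three forming and breaking bonds stand at 57% of their change in bond order. As to where that places the saddle point, the blind forecast that the transition state would be central holds: the saddle point is central.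

That leaves the energies. Between the two sides the data set has a -8.1 kcal/mol reaction energy. For the back reaction we note a reverse barrier above the product that comes to 61.1 kcal/mol. In the forward direction the calculation gives a 53.0 kcal/mol barrier above the separate reactants. For this height, the blind forecast of 72.0 kcal/mol for the barrier lies 19.0 kcal/mol over the calculated value.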